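A: What the forecaster could see was the drawn reactant `[H]/N=[C:8](/[O:6][CH2:4]C)[CH:9]=[O:2]`, the three products `[C-]#[O+]`, `CC` and `N=C=O`, and the list of bonds that change. It saw no length, no bond order and no energy from any calculation.

B: Then let us read the drawing ourselves. Which bonds are at stake?

A: H9 sits on the formyl carbon C9 in the reactant and on the ethyl carbon C4 in the product. C4-H9 forms, C9-H9 breaks, C4-O6 breaks and C8-C9 breaks. The reacting atoms C4, O6, C8, C9 and H9 make a ring of five atoms at the saddle point.

B: One molecule on one side, three on the other. How did the forecaster reason toward a barrier?

A: The forecaster reasoned that three sigma bonds are given up for one new one. It thought that the new multiple bonds of the two small products would pay this back only as the fragments come apart. The forecaster judged an alkyl carbon to be a poor acceptor for a hydrogen, and it expected the ring of five atoms to be awkward for the shift. The forecaster argued that breaking a carbon-oxygen and a carbon-carbon bond at once should cost a great deal.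

B: And the geometry?

A: The forecaster expected both heavy-atom bonds to be clearly stretched at the saddle point. It reasoned that bond breaking would be extensive while the new multiple bonds would be only partly made, so it guessed a central transition state.

B: Now the saddle point itself. What are the distances?

A: The calculation gives 1.74 Å for C4-H9 and 1.17 Å for C9-H9 and 2.30 Å for C4-O6 and 1.59 Å for C8-C9 at the transition state.

B: Before any bond order, what do the words mean here?

A: A note on terms: charges are IAO charges and bond orders are Wiberg bond orders in the IAO basis, at B3LYP-D3(BJ)/def2-SVP on the data set's geometries. On how far the oxygen-side bond has come: C4-O6 stands at 61% of its change in bond order at the transition state, and C8-C9 stands at 15% of its change in bond order.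

B: And the two bonds to H9?

A: On the hydrogen: C4-H9 stands at 20% of its change in bond order, and C9-H9 stands at 20% of its change in bond order. Over the set of four: the four forming and breaking bonds have made 29% of their change in bond order on average.

B: How do the two heavy-atom bonds compare in bond order?

A: On these two bonds: the bond order of C4-O6 at the transition state, 0.36, is smaller than that of C8-C9, 0.82. The calculation also gives a synchronicity of 0.63 at the transition state.

B: What of the bonds that become multiple?

A: The calculation gives a bond order of 2.03 for C9-O2 at the transition state and a bond order of 1.37 for C8-O6.

B: Then the energies. Under which convention?

A: For the energies, what follows is electronic energy at B3LYP-D3/TZVP in the gas phase wherever nothing else is named, with each barrier counted from the reactant as the data set optimised it on its own. The RGD1 data set gives the energies, at B3LYP-D3/TZVP; ours, on the set's geometries, are the bond orders and charges, at B3LYP-D3(BJ)/def2-SVP; the set assigned the saddle point to this reaction with a trained classifier, and it reports no path followed from it at a DFT level.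

B: How high is the climb?

A: The calculation gives a barrier of 64.1 kcal/mol in electronic energy at B3LYP-D3/TZVP in the gas phase (above the reactant as the data set optimised it on its own).

B: And between the two sides?

A: The calculation gives a -13.1 kcal/mol reaction energy in electronic energy at B3LYP-D3/TZVP in the gas phase (between the molecules of the two sides, each as the data set optimised it on its own). For the way back it gives a 77.2 kcal/mol reverse barrier in electronic energy at B3LYP-D3/TZVP in the gas phase (above the separate products, each as the data set optimised it on its own).

B: Take the forecast item by item. The barrier?

A: On the barrier: the blind forecast of 70.0 kcal/mol for the barrier in electronic energy at B3LYP-D3/TZVP in the gas phase (above the reactant as the data set optimised it on its own) lies 5.9 kcal/mol over the calculated value.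

B: The carbon-oxygen bond?

A: On C4-O6: the blind forecast of 2.05 Å for C4-O6 at the transition state is 0.25 Å shorter than the calculated value.

B: The carbon-carbon bond?

A: On C8-C9: the forecast of 1.95 Å for C8-C9 is 0.36 Å longer than the calculated value.

B: And the position of the saddle point?

A: On its position: the blind forecast that the transition state would be central does not hold: the transition state is early.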